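Start with the two ketones as drawn, `C[C@H:4]1[CH:9]=[C:1](C=O)[CH2:3][C:5]1=[O:6]` and `C[C@@H:4]1[CH:9]=[C:1](c2ccccc2Cl)[CH2:3][C:5]1=[O:6]`. Each is a five-membered ring with a carbonyl at C5, a methyl group on C4 and a ring double bond between C9 and C1. C5 is bonded to C3 and C4. Both C3-C5 and C4-C5 break in this step, so C5 leaves with O6 as carbon monoxide. In the open chain that stays behind, C4-C9 rises to a double bond, C1-C3 rises to a double bond, and C9-C1 drops to a single bond, while in the carbon monoxide C5-O6 rises to a triple bond.

The one change is the group on C1: formyl in one member, 2-chlorophenyl in the other. That group sits on a reacting atom, and C1 has no bond to the departing C5.

From the structures one would expect a formyl group on C1 to lie flat with the forming diene and to help the transition state more than the reactant. The forecaster reasoned that the ortho chlorine would twist the 2-chlorophenyl ring out of the plane of the forming diene and weaken its overlap. It reasoned that a phenyl ring would be a weaker acceptor than an aldehyde in any case. The forecaster thought the bond breaking at C5 would be remote from both groups. The forecaster expected the formyl member to have the lower barrier, and it guessed a size for the gap.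

Unless something else is named, an energy here is an electronic energy at ωB97M-V/def2-TZVP on geometries from B3LYP-D3(BJ)/def2-SVP in the gas phase, and a barrier is counted from the reactant at its lowest located minimum. On the order of the two barriers, the blind forecast that the formyl member would have the lower barrier holds: the barrier in electronic energy above the reactant at its lowest located minimum at ωB97M-V/def2-TZVP//B3LYP-D3(BJ)/def2-SVP in the gas phase for the 2-chlorophenyl member, 54.5 kcal/mol, is higher than that for the formyl member, 52.9 kcal/mol. The blind forecast of 2.0 kcal/mol for the gap by which the formyl member would lie below the other, both barriers taken in electronic energy above the reactant at its lowest located minimum at ωB97M-V/def2-TZVP//B3LYP-D3(BJ)/def2-SVP in the gas phase, came out 0.4 kcal/mol too large, which counts as a hit. With the 2-chlorophenyl group on C1 in place of formyl, the barrier in electronic energy above the reactant at its lowest located minimum at ωB97M-V/def2-TZVP//B3LYP-D3(BJ)/def2-SVP in the gas phase of the 2-chlorophenyl member lies 1.6 kcal/mol above that of the formyl member.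

Now to the transition states. By bond order is meant the Wiberg bond order in the IAO basis, by charge the IAO charge, at B3LYP-D3(BJ)/def2-SVP. The transition state is central in both members. C3 is bonded directly to C1. The next bond to ask about is C3-C5. In the calculation, C3-C5 at the transition state of the 2-chlorophenyl member, 2.03 Å, is longer than that bond at the transition state of the formyl member, 1.93 Å. The other breaking bond is C4-C5, and here C4-C5 at the transition state of the formyl member, 2.36 Å, is longer than that bond at the transition state of the 2-chlorophenyl member, 2.19 Å. Inside the formyl member, at the transition state of the formyl member, C4-C5 is further along than C3-C5. The 2-chlorophenyl member has its own pair of distances: C4-C5 at the transition state of the 2-chlorophenyl member, 2.19 Å, is longer than C3-C5, 2.03 Å.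

Looking at the atoms themselves, the two members are about the same in the charge on C4 and the charge on C5, all at the transition state. Turning to C3, the formyl member has C3 with a charge of -0.25 e at the transition state of the formyl member, and the 2-chlorophenyl member has C3 with a charge of -0.27 e at the transition state of the 2-chlorophenyl member.

Where does the step end? The formyl member comes to a reaction energy of 24.5 kcal/mol in electronic energy between the separate, relaxed molecules of the two sides at ωB97M-V/def2-TZVP//B3LYP-D3(BJ)/def2-SVP in the gas phase for the formyl member. The 2-chlorophenyl member comes to a reaction energy of 23.5 kcal/mol in electronic energy between the separate, relaxed molecules of the two sides at ωB97M-V/def2-TZVP//B3LYP-D3(BJ)/def2-SVP in the gas phase for the 2-chlorophenyl member.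

Does a bond length at the transition state go along with the barrier here?

In this pair the lower barrier in electronic energy above the reactant at its lowest located minimum at ωB97M-V/def2-TZVP//B3LYP-D3(BJ)/def2-SVP in the gas phase goes with the shorter C3-C5 distance at the transition state.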